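`C=[C:7](C/[CH:6]=[CH:4]\N)[CH:5]=O`

Student: If I swap the amino group on C4 for a hydroxy group, what does that do to the barrier of this rearrangement?

Let us read the drawn structures. The amino member is `C=[C:7](C/[CH:6]=[CH:4]\N)[CH:5]=O>>C=[C:7]1C[CH:6]1[CH:4](N)[CH:5]=O`, and the hydroxy member is `C=[C:7](C/[CH:6]=[CH:4]\O)[CH:5]=O>>C=[C:7]1C[CH:6]1[CH:4](O)[CH:5]=O`. In the reactant C7 bears the formyl carbon C5, a terminal methylene group and a methylene bridge to C6. C6 is doubly bonded to C4, and C4 bears the group that varies. In the product C7-C6 forms and closes a three-membered ring, C5-C4 forms, and C7-C5 breaks. C4-C6 drops to a single bond. The varied group therefore sits directly on an atom that receives a new bond, and the four reacting atoms make a ring of four at the transition state.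

What would one guess from this alone? A forecaster who saw only the structures reasoned that the formyl carbon should be attacked by the donor-bearing alkene carbon, probably mistaking C4 for the nucleophilic end, which in an enamine or enol is the far carbon, C6. It reasoned that positive character at C4 and C6 would be relieved by the lone pair of the heteroatom. The forecaster argued that nitrogen should donate more strongly than oxygen, so that the amino transition state would be stabilised more. The forecaster thought that the reactant would also profit from this donation, but that this should weigh less. It expected the cost of the small ring to cancel between the two members.

Now we need energies, and a convention for them: the level is B3LYP-D3/TZVP in the gas phase and the energies are given in electronic energy, unless something else is named; a barrier is counted from the reactant as the data set optimised it on its own. The energies are the RGD1 data set's own, at B3LYP-D3/TZVP; the set assigned each saddle point to its reaction with a trained classifier and reports no path followed from any of them at a DFT level; bond orders and charges are ours, at B3LYP-D3(BJ)/def2-SVP on the data set's geometries. For the two members the calculation finds that the barrier in electronic energy at B3LYP-D3/TZVP in the gas phase (above the reactant as the data set optimised it on its own) of the hydroxy member lies 4.3 kcal/mol below that of the amino member. On the ranking of the two barriers: the blind forecast that the amino member would have the lower barrier does not hold: the barrier in electronic energy at B3LYP-D3/TZVP in the gas phase (above the reactant as the data set optimised it on its own) for the hydroxy member, 80.9 kcal/mol, is lower than that for the amino member, 85.2 kcal/mol. On the size of the gap: the blind forecast of 4.0 kcal/mol for the gap by which the amino member would lie below the other, both barriers taken in electronic energy at B3LYP-D3/TZVP in the gas phase (above the reactant as the data set optimised it on its own), came out 8.3 kcal/mol too large.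

Next we look at each saddle point, and a definition is needed: by bond order is meant the Wiberg bond order in the IAO basis, at B3LYP-D3(BJ)/def2-SVP on the data set's geometries. The group stands on C4. The bond to ask about is C5-C4. In the amino member the calculation finds that C5-C4 at the transition state of the amino member, 1.65 Å, is shorter than C7-C5, 1.74 Å, and at the transition state of the amino member, C7-C5 is less advanced than C5-C4. Against the ring-closing bond, C7-C6 at the transition state of the amino member, 1.78 Å, is longer than C5-C4, 1.65 Å, and at the transition state of the amino member, C7-C6 is less advanced than C5-C4.

Turn to the hydroxy member with the same questions. There the calculation finds that C7-C5 at the transition state of the hydroxy member, 1.72 Å, is longer than C5-C4, 1.63 Å, and at the transition state of the hydroxy member, C5-C4 is further along than C7-C5. For the ring closure, C5-C4 at the transition state of the hydroxy member, 1.63 Å, is shorter than C7-C6, 1.78 Å, and at the transition state of the hydroxy member, C7-C6 is less advanced than C5-C4.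

Setting the two saddle points side by side, the calculation finds that the two members are about the same in the C7-C6 distance, the C5-C4 distance, the C7-C5 distance, the mean share of their change in bond order that the three forming and breaking bonds have made and the synchronicity, all at the transition state. On their position, the transition state is central in both members.

One quantity remains, the energy of the product side, and here the calculation finds that the reaction energy in electronic energy at B3LYP-D3/TZVP in the gas phase (between the molecules of the two sides, each as the data set optimised it on its own) for the amino member, 30.6 kcal/mol, is higher than that for the hydroxy member, 22.9 kcal/mol.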